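`C[N:1](O[CH:5]=[CH2:6])[CH:8]=O`

N1 carries three groups in the reactant of `C[N:1](O[CH:5]=[CH2:6])[CH:8]=O>>C[N:1]1O[C@H:5]1[CH2:6][CH:8]=O`: a methyl group, a formyl group with C8 as its carbon, and an oxygen that links it to a vinyl group.

Sorted by what happens to the bonds, this step stands with steps that start from one molecule, from two public data sets, recomputed alike, in which likewise a carbon-carbon bond forms, a carbon-nitrogen bond forms, a carbon-nitrogen bond breaks and a carbon-carbon double bond becomes a single bond. Of a structure only the changing bonds, and which of them have an atom in common, decide on membership; 10 non-hydrogen atoms is the largest member's size.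

The reactant `[CH2:6]=[CH:5]O[N:1](C)[CH:8]=O` is a formamide. C8 bears one hydrogen and the carbonyl oxygen. C5 is the vinyl carbon on the oxygen and bears one hydrogen, and C6 is the methylene end of the vinyl group. The chain of the reacting part runs C6, C5, oxygen, N1, C8, with N1 and C5 linked through that oxygen. In this step N1-C8 breaks, which takes the formyl carbon off the nitrogen. C8-C6 forms, which puts that carbon on the methylene end. N1-C5 forms, and C5-C6 drops to a single bond. The product `C[N:1]1O[C@H:5]1[CH2:6][CH:8]=O` has a three-membered ring of nitrogen, oxygen and carbon, with an aldehyde chain on the ring carbon. N1 now bears the methyl group and two ring atoms. C5 is a stereocentre bearing one hydrogen and C6. C6 is a methylene link to C8, which is now an aldehyde carbon.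

Electronic energies in the gas phase, barriers from the minimum at the reactant end of the path; both levels on geometries from B3LYP-D3(BJ)/def2-SVP. This step's barrier reads 73.3 kcal/mol at B3LYP-D3(BJ)/def2-SVP and 71.5 kcal/mol at ωB97M-V/def2-TZVP, a move by -1.8 kcal/mol. Of its class 182 steps are computed alike: for them that move has a median of -1.7 kcal/mol, and eight of ten lie between -3.8 kcal/mol and +2.4 kcal/mol: this step lies inside that span. A median move of -1.7 kcal/mol is less than the scatter around it: the allowance counts for more than the median; what carries over to a next step computed alike is the barrier at B3LYP-D3(BJ)/def2-SVP plus the class's median, with an allowance of 4.1 kcal/mol, as an estimate of the barrier at ωB97M-V/def2-TZVP: in the class itself that held for eight of ten or more of the steps. This step's own two misses: 1.8 kcal/mol with nothing added, 0.1 kcal/mol with the median added (71.6 kcal/mol against 71.5 kcal/mol); the second is within the allowance. The 182 steps counted include this step.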